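`O=S(=O)(c1ccccc1)[N:3]=[N+:9]=[N-:6].CC(=O)O[CH:8]=[CH2:5]`

In the reaction as drawn, a benzenesulfonyl group sits on N3 of the azide and an acetoxy group sits on C8 of the alkene: `O=S(=O)(c1ccccc1)[N:3]=[N+:9]=[N-:6].CC(=O)O[CH:8]=[CH2:5]>>CC(=O)O[C@H:8]1[N:6]=[N:9][N:3](S(=O)(=O)c2ccccc2)[CH2:5]1`.

As drawn, from left to right, this step is a 1,3-dipolar cycloaddition of an azide to an alkene.

What are the two molecules? The one on the left is benzenesulfonyl azide. Its three nitrogens stand in a chain, N3, N9, N6. N3 is bonded to the sulfur of the sulfonyl group, and that sulfur also carries two oxygens and a phenyl ring. N9, in the middle of the chain, bears a formal positive charge, and N6, at the free end, bears a formal negative charge. The other molecule is vinyl acetate. Its double bond joins C8 and C5. C8 bears one hydrogen and the oxygen of the acetoxy group, and C5 is a methylene end with two hydrogens.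

Which atoms of the two molecules are joined? Both ends of the nitrogen chain and both carbons of the double bond take part. Two new bonds form. N3-C5 links the nitrogen that bears the sulfonyl group to the methylene end. N6-C8 links the free end of the chain to the carbon that bears the acetoxy group.

Which bonds already present change as drawn? C5-C8 drops to a single bond. N3-N9 drops to a single bond. Every atom of both molecules stands in the product, and the phenyl ring and the acetyl part of the ester stay as drawn.

What is new in the product? It has a ring of five atoms, closed by the two new bonds, and the formal charges on N9 and N6 are gone. C8 is now a stereocentre, drawn with one configuration.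

In this class two molecules meet at the saddle point; level, geometries and harmonic frequencies: B3LYP-D3(BJ)/def2-SVP; ideal gases, 298.15 K, 1 atm each; barriers count from the separated molecules. A Gibbs free energy of activation adds to the electronic barrier the changes in zero-point energy, thermal enthalpy and, times minus the temperature, entropy. 15.0 kcal/mol in electronic energy, 29.8 kcal/mol in free energy: a correction of +14.8 kcal/mol. The entropy term alone comes to +14.3 kcal/mol: at the saddle point two molecules move as one unit, and free motion has turned into vibration. Over 470 counted reactions of the class: a median of +13.9 kcal/mol, +12.9 kcal/mol to +15.1 kcal/mol for four in five; here it lies inside that range. A margin of 1.2 kcal/mol around the electronic barrier plus 13.9 kcal/mol took in at least four in five of these reactions: keep it for a further reaction. Here: 28.9 kcal/mol by the sum, 29.8 kcal/mol by the calculation: 0.9 kcal/mol apart, inside the margin. On the same geometries the more reliable ωB97M-V/def2-TZVP gives this step an electronic barrier of 22.1 kcal/mol.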